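`CCC(=O)n1nc(-c2cc[c:5]([Br:1])cc2)nc1C.[Cu:2]<-1([N:6]2CCCC2=[O:4])<-[NH:3](CC[NH]1C)C`

The organic partner is an aryl bromide: Br1 sits on C5 of a benzene ring, and the ring carbon para to C5 carries a triazole ring, which bears a methyl group on a ring carbon and a propanoyl group on a ring nitrogen. Here is the step, which takes this aryl bromide and its copper pyrrolidinone complex to the arylcopper bromide product: `CCC(=O)n1nc(-c2cc[c:5]([Br:1])cc2)nc1C.[Cu:2]<-1([N:6]2CCCC2=[O:4])<-[NH:3](CC[NH]1C)C>>[Cu:2]<-1([Br:1])(<-[NH:3](C)CC[NH]1C)([N:6]1CCCC1=[O:4])[c:5]1ccc(-c2nn(C(=O)CC)c(C)n2)cc1`

As drawn, the step is an oxidative addition of an aryl halide to a neutral copper complex. Is the aryl bromide already attached to the metal? The aryl halide is not yet bound to Cu2 at the start, and its approach is part of the climb. Do the drawn partners begin as separate species? The two drawn molecules form a single complex at the start. OrbMol v2 (a neural network potential) produced both energies and geometries.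

What sits on the metal? At the start Cu2 holds dimethylethylenediamine and a deprotonated pyrrolidinone. The pyrrolidinone ring is attached through N6, and O4 is the carbonyl oxygen on the ring carbon beside N6. The diamine has an ethane chain between its nitrogens, each nitrogen carries a methyl group, and H3 sits on the nitrogen written first in the complex. What do the marks between these nitrogens and Cu2 stand for? An arrow in the drawing is a bond whose two electrons come from the ligand. Which atoms move? By the drawing, Cu2-C5 and Cu2-Br1 form while C5-Br1 breaks. The diamine and the pyrrolidinone remain on Cu2 in the product, and the triazole ring keeps its methyl and propanoyl groups. Which spin state does the drawing leave open? The complex was taken as a singlet throughout.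

Now the shape at the three points. At the transition state C5-Br1 reads 2.25 Å; it is 1.89 Å at the start and 3.08 Å at the end. Cu2-C5 is 2.02 Å in the transition state and 1.90 Å at the end, and Cu2-Br1 is 2.37 Å at the saddle point and 2.36 Å at the end. Around the metal, the angle C5-Cu2-Br1 moves from 61° at the transition state to 92° at the end, and the angle N6-Cu2-C5 runs from 97° in the transition state to 82° at the end. Cu2-N6 moves from 1.97 Å at the saddle point to 1.90 Å at the end. Does H3 stay near O4? The distance H3···O4 is 1.9 Å at the start, 1.9 Å in the transition state and 2.0 Å at the end.

Now the energies. OrbMol v2 aims to copy ωB97M-V/def2-TZVPD, and a small network trained at that level on like steps corrected the electronic energies. Zero-point energy is left out of the electronic energies. Gas-phase electronic energy is meant, measured from the first minimum. The step requires a climb of 21.2 kcal/mol to the saddle point. The barrier starts from one conformer and arrangement of the partners, and a lower one is not ruled out. The step ends 11.6 kcal/mol above its start. Copper holds one nitrogen of the chelating ligand only loosely at the end of this step.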